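Start at the reactant end of the path, before any bond has started to change, with the whole step as drawn: `CC(C)(C)[N:3]([C:7](C)=[O:2])[SiH3:5]>>CC(C)(C)/[N:3]=[C:7](\C)[O:2][SiH3:5]`. As drawn, from left to right, this step is a 1,3-shift of a silyl group from nitrogen to oxygen.

The reactant, `C[C:7](=[O:2])[N:3]([SiH3:5])C(C)(C)C`, is a silyl amide. Its nitrogen, N3, has three neighbours: the silicon Si5, the carbonyl carbon C7 and the central carbon of a tert-butyl group. There is no hydrogen on N3. C7 also has three neighbours: N3, the oxygen O2 and the carbon of a methyl group. As drawn, C7-O2 is the double bond of an acetyl group and N3-C7 is a single bond. O2 is bonded to C7 alone. Si5 carries three hydrogens, and its fourth bond goes to N3.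

Now the other end. The product, `C/[C:7](=[N:3]\C(C)(C)C)[O:2][SiH3:5]`, is a silyl imidate with the same atoms as the reactant, joined differently. N3 has two neighbours there, C7 and the tert-butyl carbon. O2 also has two, C7 and Si5. C7 still has its three neighbours, N3, O2 and the methyl carbon.

Reading across the drawing, Si5-O2 forms and Si5-N3 breaks: one bond is made and one is lost, and the silyl group moves from one end of the three-atom chain N3, C7, O2 to the other end. The chain itself changes as well. In the drawing, N3-C7 rises to a double bond and C7-O2 drops to a single bond.

What the step bears at the reacting atoms is worth writing down once. The tert-butyl group is on N3 on both sides. The methyl group is on C7 on both sides. The three hydrogens are on Si5 on both sides. O2 has no substituent of its own apart from the silyl group that arrives. None of these groups has a bond that changes as drawn, and neither structure carries a formal charge.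

Where on the path between these two ends does the saddle point lie, and where does that place this step among its like?

How far a bond has come means the share that it has made of its change in Wiberg bond order between the path's two ends; energies are electronic, at B3LYP-D3(BJ)/def2-SVP, in the gas phase, counted from the minimum at the reactant end of the path. The barrier comes to 7.6 kcal/mol, the reaction energy to -0.1 kcal/mol. The saddle point has Si5-O2 at 1.93 Å (bond order 0.44) and Si5-N3 at 2.02 Å (bond order 0.50). There the two forming and breaking bonds have come 47% of their way on the mean; in its class, 162 steps computed alike, the median is 52% and eight of ten lie between 48% and 54%: this step lies at the lower edge of that span, within a point of its end. Up to a reaction energy of +4.6 kcal/mol, their median, these steps make up the less uphill half, with saddle points at a median of 50%; the other half at 53%: 3 points apart, the less uphill half the less far along, but step by step the tie is weak (a correlation of +0.47 between reaction energy and progress; under +0.50): in this class the two halves do not part clearly; this step is of the less uphill half. Its class beside two others computed alike, in the order of their median reaction energies; each gives that median and the median of how far the bonds have come at the saddle points: a 1,3-dipolar cycloaddition of an azimine to an alkyne, 417 steps: -50.3 kcal/mol, 30%; a Diels-Alder reaction of a 2-pyrone with an alkyne, 375 steps: -32.2 kcal/mol, 33%; this step's class, 162 steps: +4.6 kcal/mol, 52%. On a next step of this step's class allow for 4 points to either side of the class's median: eight of ten or more of its steps lie within that.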